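Question: for the loss of hydrogen from `C[C@H]1CN1C`, how high is the barrier, how long are the changing bonds at the saddle point, and what does the transition state look like?

The forecaster could see the drawn structures, the list of bonds that change and what was asked. It could see no number of the calculation. The labelled reaction is `C[C@@H]1[N:1]([CH3:4])[CH2:7]1>>C[C@@H]1[N+:1]([CH2-:4])=[CH:7]1.[H][H]`. In the reactant, N1 belongs to a three-membered ring and carries the methyl carbon C4. C7 is the ring carbon next to N1 that bears two hydrogens. Between reactant and products C4-H4 breaks, C7-H7 breaks and H7-H4 forms. The heavy-atom product `[CH2-:4][N+:1]1=[CH:7][C@@H]1C` is drawn with a positive N1, a negative C4 and a double bond from N1 to C7 inside the small ring.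

The forecaster reasoned that a product with separated charges and a double bond inside so small a ring would lie high in energy. It mistakenly thought that nothing beyond the neighbouring cationic nitrogen would stabilise the negative carbon, whose charge in this azomethine ylide is in fact delocalised onto C7. The new bond between the two hydrogens was expected to repay only part of the cost of the two bonds to carbon. The forecaster argued that the barrier should stand above that reaction energy, and it expected poor overlap for hydrogen leaving two saturated carbons to add to the height. The forecaster concluded that a step of this kind should have a late transition state, with the hydrogen molecule expected to be close to complete and both bonds from carbon to hydrogen expected to be strongly stretched. It pictured H7 leaving C7 with hydride character, helped by the lone pair on nitrogen, and so expected a long C7-H7 distance. The H7-H4 distance should, in the forecaster's view, be slightly longer than in the hydrogen molecule itself.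

The data set of Grambow, Pattanaik and Green reports no path followed down from this saddle point; it checked that the motion of the imaginary mode fits the bonds that change. The saddle point and the energies at B97-D3/def2-mSVP are the set's: electronic energies with zero-point energy in the gas phase, each side as the set optimised it, the molecules of a side together as one complex. Ours, at B3LYP-D3(BJ)/def2-SVP on the set's geometries, are the bond orders (Wiberg, IAO basis), the IAO charges and any energy named at that level.

At the saddle point the reacting atoms form a ring of five atoms, and the vibrational analysis shows a single imaginary frequency of 790i cm-1. The geometry comes next, one bond at a time. The new bond is found with H7-H4 at 0.87 Å at the transition state, beside H7-H4 at 0.75 Å in the products' complex. On this distance, the blind forecast of 0.90 Å for H7-H4 at the transition state was 0.03 Å too long, which counts as a hit. The ring carbon's bond to hydrogen has C7-H7 at 1.09 Å in the reactant and C7-H7 at 1.68 Å at the transition state. The forecast of 1.65 Å for C7-H7 was 0.03 Å too short, which counts as a hit. The methyl carbon's bond to hydrogen shows C4-H4 at 1.10 Å in the reactant and C4-H4 at 1.90 Å at the transition state.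

The bond orders tell how far each bond has come: H7-H4 has made 67% of its change in bond order, C4-H4 has made 74% of its change in bond order, and C7-H7 has made 69% of its change in bond order. On average the three forming and breaking bonds stand at 70% of their change in bond order. Between N1 and C4 the calculation finds a bond order of 1.37 for N1-C4. As to the position of the saddle point: the blind forecast that the transition state would be late holds: the transition state is late.

The energies remain. The step has a reaction energy that comes to 56.3 kcal/mol. For the way back there is a 14.2 kcal/mol reverse barrier above the products' complex. The forward direction has a barrier of 70.4 kcal/mol above the reactant. For that height, the blind forecast of 100.0 kcal/mol for the barrier was 29.6 kcal/mol too high.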